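`C[c:7]1[n:5][n:9][cH:11][n:8][n:6]1.CCS[CH:2]=[CH2:10]>>CCS[C@H:2]1[C@:7]2(C)[N:5]=[N:9][C@@H:11]([N:8]=[N:6]2)[CH2:10]1`

`C[c:7]1[n:5][n:9][cH:11][n:8][n:6]1.[CH2:2]=[CH2:10]>>C[C@@:7]12[N:5]=[N:9][C@@H:11]([N:8]=[N:6]1)[CH2:10][CH2:2]2`

The two reactions shown share their class: either one, taken from left to right as drawn, is a Diels-Alder reaction of an azine with an alkene or allene.

The single change between the two structures sits on C2: the ethylthio member has an ethylthio group there, bonded through its sulfur, and the hydrogen member has a hydrogen. The left-hand side of each reaction holds two molecules: a methyl-substituted tetrazine, which is a six-membered ring of four nitrogens and two carbons, and an alkene, ethyl vinyl sulfide in the ethylthio member and ethene in the hydrogen member. The right-hand side of each holds one bicyclic molecule, with C7 and C11 as bridgeheads joined by three bridges: C2-C10, N5-N9 and N6-N8. In both reactions C7-C2 and C11-C10 form as new bonds, and no pair of atoms loses its bond entirely. C2-C10 drops to a single bond. C7-N5, C7-N6, N9-C11 and N8-C11 drop to single bonds, and N5-N9 and N6-N8 rise to double bonds. The ethylthio group stands directly on an atom whose bonds change: on the alkene carbon C2 on the left-hand side, and on the bridge carbon C2, bonded to C7 and C10, on the right-hand side.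

The four numbers rest on the structures optimised at B3LYP-D3(BJ)/def2-SVP, on which the harmonic frequencies are computed at the same level; a difference of 1.0 kcal/mol or less is too close to call; above that, the lower reaction energy is the more negative or less positive one; for both members the reaction energy is taken between the separate, relaxed molecules of the two sides, right-hand side less left-hand side; only the kind of energy changes; level and medium stay B3LYP-D3(BJ)/def2-SVP and the gas phase; each free energy is that of ideal gases at 1 atm and 298.15 K; a product that is one molecule has less free motion than the two reactants had, and only the free energy counts that loss of entropy.

The ethylthio member's reaction energy in electronic energy amounts to -20.9 kcal/mol, the hydrogen member's to -24.9 kcal/mol: a difference of 4.0 kcal/mol, and the hydrogen member lies lower.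

For the reaction energy in free energy the calculation returns 0.0 kcal/mol for the ethylthio member and -6.1 kcal/mol for the hydrogen member, so that the hydrogen member lies 6.1 kcal/mol lower.

The difference, the hydrogen member's reaction energy less the ethylthio member's, is what a formal exchange would cost or give: the hydrogen member's reaction forwards together with the ethylthio member's backwards.

The step from electronic energy to free energy changes the reaction energy of the ethylthio member by +20.9 kcal/mol and that of the hydrogen member by +18.8 kcal/mol; that takes the difference from -4.0 kcal/mol to -6.1 kcal/mol: a change of 2.1 kcal/mol.

From 277 reactions of this class 319 pairs were formed and counted: the median shift of a reaction energy is 18.9 kcal/mol in size, the median change of a difference 0.6 kcal/mol; eight in ten differences change by 1.1 kcal/mol or less; a lower member can be named in electronic energy in 233 pairs: in free energy the same member is lower in 213, the other in none, and the call is too close in 20; the pairs counted for the class include this pair.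

On a further pair from this class, take the difference as it stands in electronic energy and use that value in free energy: eight pairs out of ten stay within 1.1 kcal/mol; in 213 of the 233 ranked pairs the lower member stays the same; single reaction energies are shifted at least twice as much, 18.9 kcal/mol against 0.6 kcal/mol in the median; what is measured is the change of the kind of energy, not the error of the harmonic treatment.

For this pair the rule is off by 2.1 kcal/mol, a miss outside the 1.1 kcal/mol that covers eight pairs in ten; the ranking is the same both times: the hydrogen member lies lower in electronic energy and in free energy.

How often such an estimate holds was counted on some computed cases of the class; for further cases it may hold less often.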